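`C[S@@:6](=O)[O:2][CH2:9][C:7]#[C:5]c1ccc(C#N)cc1`

C5-S6 forms and C9-O2 breaks in the reaction as drawn: `C[S@@:6](=O)[O:2][CH2:9][C:7]#[C:5]c1ccc(C#N)cc1>>C[S@@:6](=O)(=[O:2])[C:5](c1ccc(C#N)cc1)=[C:7]=[CH2:9]`.

The step drawn here, read from left to right, is a [2,3] rearrangement of a propargyl sulfinate to an allenyl sulfone.

What is the reactant? Its sulfur, S6, carries a methyl group, an unlabelled doubly bonded oxygen and the singly bonded oxygen O2. O2 links S6 to the methylene carbon C9, which bears two hydrogens. C9 is bonded to the alkyne carbon C7, and C7 is triply bonded to C5. C5 carries a benzene ring with a cyano group in the para position.

What is the product? S6 now carries the methyl group, two doubly bonded oxygens, one of them O2, and the carbon C5. The chain C5, C7, C9 is an allene, with C9 as its methylene end and C7 as its central carbon.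

Which bonds are made and broken, and between which atoms? C5-S6 is the new bond, between the sulfur and the carbon that carries the benzene ring. C9-O2 breaks, which separates the methylene carbon from the oxygen.

What happens to the bonds along the chain? C7-C9 rises to a double bond, and C5-C7 drops to a double bond. At the sulfur, O2-S6 rises to a double bond.

Which atoms take part at the saddle point? There S6, O2, C9, C7 and C5 form a ring of five atoms.

Nothing was optimised in a solvent model: the gas-phase geometries are kept, and the energy in such a model is computed on them as they are; barriers are told in electronic energy, at B3LYP-D3(BJ)/def2-SVP; a barrier is counted from the reactant at its lowest located minimum.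

This step's barrier is 33.0 kcal/mol in the gas phase and 31.5 kcal/mol in a conductor-like polarizable continuum model of toluene: the change of medium shifts the barrier by -1.5 kcal/mol.

With 79 steps of this class counted, eight of ten shifts lie from -1.6 kcal/mol to -0.7 kcal/mol, around a median of -1.0 kcal/mol; this step, itself counted, lies within that span.

Should a further step of the class come up, take 1.0 kcal/mol off its barrier in the gas phase to estimate the one in the conductor-like model of toluene; the margin on that is 0.6 kcal/mol, the farthest that the span runs from its median; such a margin leaves the continuum model's own error aside; at 0.6 kcal/mol the margin is over half of the median's 1.0 kcal/mol: the rule says which way the barrier shifts rather than how far.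

Worked through for this step, 33.0 kcal/mol less 1.0 kcal/mol equals 32.0 kcal/mol; in the conductor-like model of toluene the calculation finds 31.5 kcal/mol, and that leaves 0.5 kcal/mol, inside the margin; with nothing taken off the gap would be 1.5 kcal/mol. Oxidised sulfur needs a larger basis than def2-SVP. This step's gas-phase barrier is better taken from ωB97M-V/def2-TZVP, which on the same geometries gives 27.4 kcal/mol.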